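The forecaster could see the drawing of the step with its numbered atoms, the bonds that change, and the level and medium asked for; it could see no number from the calculation. Here is that drawing: `C[Si](C)(C)O[C@@H]1C[C@@H:6]2[N:3]=[N:4][C@H:1]1[CH:2]=[N:5]2>>C[Si](C)(C)O[C@@H]1C[CH:6]=[N:5][CH:2]=[CH:1]1.[N:4]#[N:3]`. The step drawn here, read from left to right, is a retro-Diels-Alder loss of dinitrogen from the bicyclic adduct of an azine and an alkene.

Start with the left-hand structure. C1 and C6 are the two bridgeheads, and three bridges of two atoms each join them. One bridge is the double-bonded pair N3 and N4. The second is the imine, with C2 double-bonded to N5. The third is saturated: a methylene group on C6 and, on C1, the carbon that bears the trimethylsiloxy group.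

Now read across the arrow. Two bonds break, C1-N4 and N3-C6, and that frees N3 and N4 as dinitrogen. A six-membered ring stays behind. In it, C1-C2 rises to a double bond, C6-N5 rises to a double bond, and N5-C2 drops to a single bond. The siloxy carbon and the methylene group keep the same neighbours in the drawing.

Anyone who has to make or keep this compound will ask three things. How high is the climb? How long are the two breaking bonds at the top? How much of the change has happened there?

The forecaster reasoned that the very strong triple bond of dinitrogen would pay for the step, along with conjugation between the new C1-C2 and C6-N5 double bonds. It reasoned that an unsaturated second bridge should make this loss of nitrogen easier than from a saturated analogue, since the growing double bonds would help the transition state. The forecaster inferred a figure for the barrier from this comparison. The forecaster concluded that the step should release a great deal of energy. It reasoned that so much energy released should mean an early transition state.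

The forecaster thought the two breaking bonds would differ. The forecaster reasoned that weakening C1-N4 would leave extra electron density on the carbon side, and that the siloxy-bearing neighbour should help to carry it. It expected both bonds to be stretched at the transition state, with C1-N4 the longer of the two and N3-C6 trailing.

Now to the calculation. The setting, unless another is named: enthalpy, ωB97M-V/def2-TZVP//B3LYP-D3(BJ)/def2-SVP, the gas phase, with a barrier measured from the reactant at its lowest located minimum. For the overall energy change, the calculation gives a -36.9 kcal/mol reaction energy in enthalpy between the separate, relaxed molecules of the two sides at ωB97M-V/def2-TZVP//B3LYP-D3(BJ)/def2-SVP in the gas phase.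

Next comes the climb to the saddle point. The barrier in enthalpy above the reactant at its lowest located minimum in the gas phase, always with the saddle point and the minima on both sides as optimised at B3LYP-D3(BJ)/def2-SVP, comes to 5.4 kcal/mol at B3LYP-D3(BJ)/def2-SVP, 5.1 kcal/mol at B3LYP/6-31G(d), 8.0 kcal/mol at M06-2X/6-31G(d), 9.0 kcal/mol at ωB97X-D/6-311+G(d,p) and 8.5 kcal/mol at ωB97M-V/def2-TZVP. The blind forecast of 22.0 kcal/mol for the barrier in enthalpy above the reactant at its lowest located minimum at ωB97M-V/def2-TZVP//B3LYP-D3(BJ)/def2-SVP in the gas phase was 13.5 kcal/mol too high.

Then the two breaking bonds, one at a time. The optimised structures place C1-N4 at 1.51 Å at the reactant end of the path and C1-N4 at 1.85 Å at the transition state. The forecast of 2.15 Å for C1-N4 was 0.30 Å too long. The partner bond starts from N3-C6 at 1.51 Å at the reactant end of the path and stands at N3-C6 at 1.79 Å at the transition state. The forecast of 2.05 Å for N3-C6 was 0.26 Å too long. Side by side, C1-N4 at the transition state, 1.85 Å, is longer than N3-C6, 1.79 Å.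

Lengths tell only part of the story, so the bonding at the top comes next. Charges are IAO charges and bond orders are Wiberg bond orders in the IAO basis, at B3LYP-D3(BJ)/def2-SVP. The two breaking bonds keep a C1-N4 bond order of 0.56 at the transition state and an N3-C6 bond order of 0.59. Around them, the computed saddle point has an N4-N3 bond order of 2.34, a C1-C2 bond order of 1.25 and a C6-N5 bond order of 1.26. The double bond of the imine bridge carries an N5-C2 bond order of 1.58.

That leaves the question of how the change runs from start to finish. Along the path the bonds change in one stage, and along the path C1-N4 and N3-C6 change together. C1-N4 has covered 40% of the way to its product bond order at the transition state, and N3-C6 has covered 36% of the way to its product bond order. C1-N4 and N3-C6 are about equally far along at the transition state. On average the two breaking bonds stand at 38% of their change in bond order at the transition state. The blind forecast that the transition state would be early holds: the saddle point is early.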